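`C1CC1[N+:5](=[CH2:1])[O-:7].C/[CH:6]=[CH:3]/C(F)(F)F`

Notes to self on this step. C1 is a methylene end, double-bonded to N5. N5 also carries the cyclopropyl ring and O7, with a formal plus charge on N5 and a formal minus charge on O7. On the other molecule, C3 bears the trifluoromethyl group, C6 bears the methyl group, and a double bond joins the two. The two molecules and the product as drawn, labels on the reacting atoms: `C1CC1[N+:5](=[CH2:1])[O-:7].C/[CH:6]=[CH:3]/C(F)(F)F>>C[C@H:6]1[O:7][N:5](C2CC2)[CH2:1][C@@H:3]1C(F)(F)F`. As drawn, from left to right, this step is a 1,3-dipolar cycloaddition of a nitrone to an alkene. Two bonds form: C1-C3 and O7-C6. C3-C6 drops to a single bond, and C1-N5 drops to a single bond. The product holds a five-membered ring.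

From the structures one would expect the trifluoromethyl group to lower the alkene's acceptor orbital and with it the barrier. The internal disubstituted alkene should push the barrier up somewhat. The forecaster judged that the open carbon end of the nitrone would help the carbon-carbon bond form. For the energy of the whole step, the forecaster reasoned that two pi bonds would become two sigma bonds in a new ring, so it expected energy to be released. It also expected the nitrogen-oxygen single bond left in the ring to offset this only in part.

Unless something else is named, barriers are counted from the separated molecules and given in electronic energy, in the gas phase, at ωB97M-V/def2-TZVP//B3LYP-D3(BJ)/def2-SVP. How high is the climb? The calculation finds a barrier that comes to 9.3 kcal/mol above the separated molecules, in electronic energy at ωB97M-V/def2-TZVP//B3LYP-D3(BJ)/def2-SVP in the gas phase. The blind forecast of 14.0 kcal/mol for the barrier in electronic energy above the separated molecules at ωB97M-V/def2-TZVP//B3LYP-D3(BJ)/def2-SVP in the gas phase lies 4.7 kcal/mol over the calculated value.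

Now the kinds of energy, one at a time. Next comes a barrier that comes to 10.7 kcal/mol above the separated molecules, in electronic energy with zero-point energy at ωB97M-V/def2-TZVP//B3LYP-D3(BJ)/def2-SVP in the gas phase. The enthalpy of activation is the enthalpy difference between the saddle point and the separated molecules: electronic energy plus zero-point energy plus thermal energy and the pressure-volume term. The step then shows a barrier that comes to 10.1 kcal/mol above the separated molecules, in enthalpy at ωB97M-V/def2-TZVP//B3LYP-D3(BJ)/def2-SVP in the gas phase. The free-energy ladder starts at a barrier that comes to 24.0 kcal/mol above the separated molecules, in free energy (harmonic, 1 atm) at ωB97M-V/def2-TZVP//B3LYP-D3(BJ)/def2-SVP in the gas phase. The low-mode treatment gives a barrier that comes to 24.6 kcal/mol above the separated molecules, in free energy (low modes after Grimme, 1 atm) at ωB97M-V/def2-TZVP//B3LYP-D3(BJ)/def2-SVP in the gas phase. The standard state is the last switch: the harmonic route has a barrier that comes to 22.1 kcal/mol above the separated molecules, in free energy (harmonic, 1 M) at ωB97M-V/def2-TZVP//B3LYP-D3(BJ)/def2-SVP in the gas phase, and the low-mode route has a barrier that comes to 22.7 kcal/mol above the separated molecules, in free energy (low modes after Grimme, 1 M) at ωB97M-V/def2-TZVP//B3LYP-D3(BJ)/def2-SVP in the gas phase.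

Now the level of theory: level after level on the same structures (the saddle point and the minima on both sides, from B3LYP-D3(BJ)/def2-SVP), the barrier in electronic energy above the separated molecules in the gas phase reads 3.7 kcal/mol at B3LYP-D3(BJ)/def2-SVP, 12.1 kcal/mol at B3LYP/6-31G(d), 10.0 kcal/mol at B3LYP-D3(BJ)/def2-TZVP, 5.7 kcal/mol at ωB97X-D/def2-SVP and 9.3 kcal/mol at ωB97M-V/def2-TZVP. Taking the shifts one at a time, with B3LYP-D3(BJ)/def2-SVP as the reference, B3LYP/6-31G(d)//B3LYP-D3(BJ)/def2-SVP gives a barrier, counted from the separated molecules, that is 8.4 kcal/mol higher, in electronic energy in the gas phase. In the same way, with B3LYP-D3(BJ)/def2-SVP as the reference, B3LYP-D3(BJ)/def2-TZVP//B3LYP-D3(BJ)/def2-SVP gives a barrier, counted from the separated molecules, that is 6.3 kcal/mol higher, in electronic energy in the gas phase. Third, with B3LYP-D3(BJ)/def2-SVP as the reference, ωB97X-D/def2-SVP//B3LYP-D3(BJ)/def2-SVP gives a barrier, counted from the separated molecules, that is 2.0 kcal/mol higher, in electronic energy in the gas phase.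

Solvent comes last: going from the gas phase to a conductor-like polarizable continuum model of toluene at B3LYP-D3(BJ)/def2-SVP, in electronic energy, raises the barrier, counted from the separated molecules, by 1.7 kcal/mol, and going from the gas phase to the SMD (solvation model based on density) continuum model of toluene at B3LYP-D3(BJ)/def2-SVP, in electronic energy, raises the barrier, counted from the separated molecules, by 1.7 kcal/mol. The other medium gives a second pair: going from the gas phase to a conductor-like polarizable continuum model of acetonitrile at B3LYP-D3(BJ)/def2-SVP, in electronic energy, raises the barrier, counted from the separated molecules, by 3.2 kcal/mol, and going from the gas phase to the SMD (solvation model based on density) continuum model of acetonitrile at B3LYP-D3(BJ)/def2-SVP, in electronic energy, raises the barrier, counted from the separated molecules, by 2.4 kcal/mol.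

Now where the step leads. The step has a -36.5 kcal/mol reaction energy between the separate, relaxed molecules of the two sides, in electronic energy at ωB97M-V/def2-TZVP//B3LYP-D3(BJ)/def2-SVP in the gas phase. The blind forecast of -32.0 kcal/mol for the reaction energy in electronic energy between the separate, relaxed molecules of the two sides at ωB97M-V/def2-TZVP//B3LYP-D3(BJ)/def2-SVP in the gas phase lies 4.5 kcal/mol over the calculated value. The path itself ends on a -25.7 kcal/mol reaction energy between the minima at the two ends of the path, in electronic energy at ωB97M-V/def2-TZVP//B3LYP-D3(BJ)/def2-SVP in the gas phase. The geometry's own level gives a -19.9 kcal/mol reaction energy between the minima at the two ends of the path, in electronic energy at B3LYP-D3(BJ)/def2-SVP in the gas phase.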